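`C[C:7](=N)[CH3:4].O[OH:2]`

The bonds to be made and broken, C4-H2, C7-O2, O2-H2 and C4-C7, belong to this reaction: `C[C:7](=N)[CH3:4].O[OH:2]>>[CH4:4].[H]/N=[C:7](/C)[O:2]O`. A carbon-hydrogen bond forms, a carbon-oxygen bond forms, a carbon-carbon bond breaks and a hydrogen-oxygen bond breaks: this step and the other members of its class, steps that start from two molecules, taken from a public data set and computed anew, share this pattern of bonds. For the class it counts which bonds change and which of them share an atom, nothing else in the molecules; no member has more than 10 non-hydrogen atoms.

What are the two molecules? One molecule is the imine of acetone: C7 carries a double bond to a nitrogen that bears one hydrogen, and it carries two methyl groups, of which C4 is one. The other is hydrogen peroxide, two oxygens joined by a single bond, each with one hydrogen; O2 is one of these oxygens and H2 is its hydrogen.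

What happens at C7? C4-C7 breaks, and the methyl group C4 departs from this carbon. C7-O2 forms at the same carbon.

Where does H2 go? O2-H2 breaks and C4-H2 forms, which carries H2 from O2 over to C4. At the saddle point C4, H2, O2 and C7 form a ring of four atoms.

What comes out? C4 now bears four hydrogens, the former H2 among them, and is methane. C7 now bears O2 as a hydroperoxy group where the methyl group C4 stood.

Geometries from B3LYP-D3(BJ)/def2-SVP; on them electronic energies in the gas phase, barriers from the separated molecules.

70.2 kcal/mol at B3LYP/def2-SVP, 66.4 kcal/mol at B3LYP-D3(BJ)/def2-SVP: this step's barrier moves by -3.8 kcal/mol between the two. Among the 69 steps of its class computed alike the median move is -4.2 kcal/mol; between -5.2 kcal/mol and -3.4 kcal/mol lie eight of ten: this step lies inside that span. A next step of this class computed alike: its barrier at B3LYP/def2-SVP plus the class's median, give or take 1.0 kcal/mol, is what to expect at B3LYP-D3(BJ)/def2-SVP: it held in eight of ten or more of these steps. With nothing added this step's barriers at B3LYP/def2-SVP and at B3LYP-D3(BJ)/def2-SVP lie 3.8 kcal/mol apart; the sum with the median, 66.0 kcal/mol, is 0.4 kcal/mol off, within the allowance. The 69 steps counted include this step.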